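The bonds to be made in `Br/[CH:8]=[CH:7]/[CH:3]=[CH2:2].C=CC(=O)[CH:6]=[CH2:5]>>C=CC(=O)[C@@H:6]1[CH2:2][CH:3]=[CH:7][C@@H:8](Br)[CH2:5]1` are C2-C6 and C8-C5: two bonds form and none breaks. C2-C3, C7-C8 and C6-C5 each drop to a single bond, and C3-C7 rises to a double bond. The bromine-bearing molecule is an open-chain diene, a chain of four carbons, C2, C3, C7 and C8, drawn with double bonds between C2 and C3 and between C7 and C8. Its one substituent, the bromine atom, sits on C8; C2 is a methylene end, and C3 and C7 each carry one hydrogen. The partner is divinyl ketone, a carbonyl group flanked by two vinyl groups. C6 and C5 belong to one of these vinyl groups: C6 is bonded directly to the carbonyl carbon, and C5 is a methylene end. The path treated here is the exo one, and it is s-cis: the carbonyl oxygen stands on the same side of its bond to C6 as the double bond C6-C5. The product holds a new ring of six carbons, in which C8 bears the bromine and C6 bears the carbonyl group with its remaining vinyl group, each as a new stereocentre, and C5 links these two atoms. For this reaction's class there is a card (a summary in numbers, counted over reactions of one class), made from 50 reactions that we computed ourselves; as drawn, each is a Diels-Alder reaction; these reactions all pair itaconic anhydride or a monosubstituted alkene with a 1-substituted or 2-substituted open-chain diene, or a 1,1-disubstituted alkene with a 2-substituted one; for each the path counted is the one that puts the dienophile's carbonyl group on its double bond exo (away from the diene's inner carbons) and places the carbon that bears it 1,3 to the diene's substituted carbon on the new ring. Energies are electronic energies at ωB97M-V/def2-TZVP//B3LYP-D3(BJ)/def2-SVP in the gas phase; a barrier counts from the separated molecules. The barriers on the card centre on a median of 16.7 kcal/mol and, for eight of ten, stay between 15.3 kcal/mol and 22.0 kcal/mol. Estimating each member by the median of all the others gives a mean absolute error of 2.0 kcal/mol, and 72% of the members come out within two kcal/mol. The card's estimate for this reaction, made without it, comes to 16.7 kcal/mol. Computed, this reaction's barrier comes to 15.7 kcal/mol. Among the card's barriers this one lies inside the span that holds eight of ten. The estimate missed by 1.0 kcal/mol, too high; that is smaller than the card's mean error of 2.0 kcal/mol. Of the two forming bonds the card counts, in each reaction, the shorter and the longer; at the saddle point, the shorter forming bond (C8-C5 here) measures 2.05 Å to 2.13 Å in eight of ten of the card's reactions, 2.10 Å by the card's estimate and 2.09 Å in the calculation; the longer forming bond (C2-C6 here) measures 2.39 Å to 2.50 Å in eight of ten of the card's reactions, 2.46 Å by the card's estimate and 2.45 Å in the calculation.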